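What actually happens to the bonds when `C[S@@:1](=[O:4])[C:9](C)(CC(F)F)[CH3:3]>>C[S:1][OH:4].C[C:9](CC(F)F)=[CH2:3]` runs from left to right?

H3-O4 has to form, and H3-C3 and C9-S1 have to break. Keep those bonds in mind, and let us take them slowly. As drawn, from left to right, this step is a sulfoxide syn elimination.

Start with the reactant, `C[S@@:1](=[O:4])[C:9](C)(CC(F)F)[CH3:3]`. S1 carries a methyl group, O4 and C9. C9 carries S1, two methyl groups and a difluoroethyl chain, and C3 is one of those methyl carbons. H3 is one of the hydrogens on C3.

Now look to the right of the arrow. The former H3 stands on O4 in `C[S:1][OH:4]`, with S1 still joined to O4 and to its methyl group. The other product, `C[C:9](CC(F)F)=[CH2:3]`, keeps C3, C9 and the difluoroethyl chain. C3-C9 rises to a double bond, and S1-O4 drops to a single bond. S1 and C9 end up in separate molecules, and H3 has moved from a carbon to an oxygen.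

The drawing leaves some things open, and the calculation can speak to them one at a time. To follow the path we need a common footing. For all that comes, the setting, unless another is named: electronic energy, B3LYP-D3(BJ)/def2-SVP, the gas phase, with a barrier measured from the minimum at the reactant end of the path. By bond order is meant the Wiberg bond order in the IAO basis, by charge the IAO charge.

Now we walk along the path from the reactant end. Keep your eye on H3-O4, H3-C3 and C9-S1. Once 26% of the stretch of the path in which the bonds change lies behind, the electronic energy at B3LYP-D3(BJ)/def2-SVP in the gas phase has come to 10.5 kcal/mol above the minimum at the reactant end of the path; H3-O4 measures 1.87 Å (bond order 0.08), H3-C3 measures 1.11 Å (0.87), C9-S1 measures 2.19 Å (0.66).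

Now to the top of the climb: where does the transition state lie? The transition state comes at 59% of the stretch of the path in which the bonds change. And how high does it stand? The calculation gives a barrier of 21.4 kcal/mol at B3LYP-D3(BJ)/def2-SVP in the gas phase, in electronic energy, above the minimum at the reactant end of the path. The same saddle point carries a barrier of 33.7 kcal/mol at ωB97M-V/def2-TZVP//B3LYP-D3(BJ)/def2-SVP in the gas phase, in electronic energy, above the minimum at the reactant end of the path.

How far have the bonds come at that saddle point? Judged by how far the bond changes have come at the transition state, 51% on average (under 40% early, over 60% late), the transition state is central; the per cent of the stretch says where it lies on the way, which is another measure. Along the path the bonds change in one stage.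

Do H3-C3 and H3-O4 change one after the other, or together? Along the path H3-C3 and H3-O4 change together. And at the transition state, which of those two has come further? At the transition state, H3-C3 and H3-O4 are about equally far along. And where on the stretch does C9-S1, the bond between carbon and sulfur, reach the middle of its change? C9-S1 reaches half of its change at 57% of the stretch of the path in which the bonds change.

Now look again at H3-O4, H3-C3 and C9-S1. Once 75% of the stretch of the path in which the bonds change lies behind, the electronic energy at B3LYP-D3(BJ)/def2-SVP in the gas phase has come to 13.0 kcal/mol above the minimum at the reactant end of the path; H3-O4 measures 1.01 Å (bond order 0.73), H3-C3 measures 1.71 Å (0.13), C9-S1 measures 2.60 Å (0.15).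

From the point at 75% of that stretch the energy has 10.5 kcal/mol yet to fall to the minimum at the product end of the path. The whole step has a reaction energy of 2.5 kcal/mol at B3LYP-D3(BJ)/def2-SVP in the gas phase, in electronic energy, between the minima at the two ends of the path. Oxidised sulfur needs a larger basis than def2-SVP. B3LYP-D3(BJ)/def2-SVP puts this step's reaction energy too low: on the same geometries ωB97M-V/def2-TZVP gives +10.8 kcal/mol.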